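I start at the reactant end of the path, with the molecule as drawn: `C[CH2:9][O:4]/[CH:3]=[N:6]/N`. I read it atom by atom. There is an ethyl group, and its methylene carbon C9 is bonded to the oxygen O4. O4 is also bonded to C3, a carbon that carries one hydrogen. C3 has a double bond to the nitrogen N6. N6 carries an amino group. That is the whole molecule: one open chain, with no ring.

Now I write out the change, with labels on the reacting atoms: `C[CH2:9][O:4]/[CH:3]=[N:6]/N>>C[CH2:9][N:6](N)[CH:3]=[O:4]`. I compare the two sides. On the right, C9 is bonded to N6. O4 is bonded to C3 alone. N6 has three neighbours among the heavy atoms: C9, C3 and the amino nitrogen. So the ethyl group has moved from oxygen to nitrogen. I commit to that reading and list the bonds one at a time. C9-N6 forms. C9-O4 breaks. C3-O4 rises to a double bond. C3-N6 drops to a single bond. In the calculation, the transition state holds the reacting atoms in a ring of four atoms: C9, O4, C3 and N6.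

What is open? How high is the barrier? Where on the path does the transition state lie? Do the bonds change together or one after the other? Which of the two bonds at C9 has come further at the saddle point? I take these as they arise along the path.

I fix my terms before I use any number. The level is B3LYP-D3(BJ)/def2-SVP in the gas phase and the energies are given in electronic energy, unless something else is named; a barrier is counted from the minimum at the reactant end of the path. The charges are IAO charges and the bond orders are of Wiberg's kind, in the IAO basis.

Now I go onto the path. The atom to watch is C9, bonded to O4 in the drawn reactant and to N6 in the drawn product. Two distances and two bond orders give its place. 2% into the stretch of the path in which the bonds change, the electronic energy at B3LYP-D3(BJ)/def2-SVP in the gas phase stands at 20.4 kcal/mol above the minimum at the reactant end of the path; C9-N6 is 2.42 Å long (bond order 0.03), C9-O4 is 1.63 Å long (0.84).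

Next I go to the top of the climb. How high does it stand? The climb comes out as a barrier in electronic energy above the minimum at the reactant end of the path at B3LYP-D3(BJ)/def2-SVP in the gas phase that comes to 55.0 kcal/mol. Beside it stands a barrier in electronic energy above the minimum at the reactant end of the path at ωB97M-V/def2-TZVP//B3LYP-D3(BJ)/def2-SVP in the gas phase that comes to 58.6 kcal/mol.

Where on the path does that saddle point lie? The transition state comes at 42% of the stretch of the path in which the bonds change. I want that placing in terms of the bonds as well. Judged by how far the bond changes have come, the transition state is central.

Now the bonds themselves. Do they change together or one after the other? Along the path the bonds change in one stage. I take the bond that breaks at C9. C9-O4 reaches half of its change at 35% of the stretch of the path in which the bonds change. Then I take the bond that forms at C9. C9-N6 reaches half of its change at 52% of that stretch. I stop at the saddle point and compare those two bonds there. C9-O4 is further along than C9-N6 at the transition state.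

I walk on along the path, beyond the saddle point, toward the product end. C9 is the atom to watch again, and the same two bonds give its place. 97% into the stretch of the path in which the bonds change, the electronic energy at B3LYP-D3(BJ)/def2-SVP in the gas phase stands at 4.4 kcal/mol above the minimum at the reactant end of the path; C9-N6 is 1.69 Å long (bond order 0.86), C9-O4 is 2.53 Å long (0.02). The point at 97% of that stretch is not the path's end: its energy stands 22.1 kcal/mol above the minimum at the product end of the path. The calculation gives a reaction energy of -17.7 kcal/mol in electronic energy between the minima at the two ends of the path at B3LYP-D3(BJ)/def2-SVP in the gas phase.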